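Groups on the reacting atoms come straight off the drawing: `C/[C:4](O)=[CH:7]\[N:3]=[CH:2]\N>>C[C:4]1(O)[CH:2](N)[N:3]=[CH:7]1`. The steps of one class all share one pattern of changing bonds between the same elements; in this step a carbon-carbon bond forms, a carbon-nitrogen single bond becomes a double bond, a carbon-carbon double bond becomes a single bond and a carbon-nitrogen double bond becomes a single bond; the members are steps that start from one molecule, taken from a public data set and computed anew. Of a structure only the changing bonds, and which of them have an atom in common, decide on membership; 10 non-hydrogen atoms is the largest member's size. C4 carries a methyl group and a hydroxyl group and has no hydrogen. Its neighbour C7 carries one hydrogen and is bonded on to N3. N3 has no group of its own: its only neighbours are C7 and C2. C2 carries one hydrogen and an amino group, which gives it two nitrogen neighbours. The reactant is an open chain, then, an enol at the C4 end and a formamidine unit at the C2 end, linked through N3, with double bonds at C4-C7 and C2-N3 and a single bond at C7-N3. C4-C2 forms and joins the two ends of that chain. C4-C7 drops to a single bond, C7-N3 rises to a double bond, and C2-N3 drops to a single bond. At the transition state the reacting atoms form a ring of four atoms. What is new in the product is a four-membered ring with C7-N3 as its one double bond: C4 now bears methyl and hydroxyl beside two ring carbons, and C2 bears amino and hydrogen beside a ring carbon and a ring nitrogen. Geometries from B3LYP-D3(BJ)/def2-SVP; on them electronic energies in the gas phase, barriers from the minimum at the reactant end of the path. From B3LYP-D3(BJ)/def2-SVP to ωB97M-V/def2-TZVP this step's barrier goes from 38.6 kcal/mol to 36.6 kcal/mol: by -2.0 kcal/mol. Over 289 steps of the class, computed alike, that change has a median of -0.8 kcal/mol; its middle eight tenths run from -3.4 kcal/mol to +0.7 kcal/mol: this step lies inside that span. A median move of -0.8 kcal/mol is less than the scatter around it: the allowance counts for more than the median; what carries over to a next step computed alike is the barrier at B3LYP-D3(BJ)/def2-SVP plus the class's median, with an allowance of 2.6 kcal/mol, as an estimate of the barrier at ωB97M-V/def2-TZVP: eight of ten or more of the counted steps lay inside. With nothing added this step's barriers at B3LYP-D3(BJ)/def2-SVP and at ωB97M-V/def2-TZVP lie 2.0 kcal/mol apart; with the median added the sum reads 37.8 kcal/mol and misses by 1.2 kcal/mol: within the allowance. This step belongs to the 289 steps counted.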